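Bonds to make and break in `C[C:2]1=[C:8](C)[NH:6][CH2:7][CH2:9]O1>>C[C@:2]1(/[C:8](C)=[NH+:6]\[CH2-:7])O[CH2:9]1`, by label: C9-C2 has to form and C9-C7 has to break. The class of this step gathers steps that start from one molecule, drawn from a public data set and recomputed at one level, in each of which, as here, a carbon-carbon bond forms, a carbon-carbon bond breaks, a carbon-nitrogen single bond becomes a double bond and a carbon-carbon double bond becomes a single bond. The sorting looks at the changing bonds and at which of them share an atom, at nothing beyond in the molecule; the members hold up to 9 non-hydrogen atoms.

The reactant is one neutral six-membered ring with no formal charges. Its ring atoms are C2, C8, N6, C7, C9 and an unlabelled oxygen, linked in that order, with the oxygen joining C9 back to C2. C2 and C8 share the carbon-carbon double bond, and each bears one methyl group. C2 also holds the ring oxygen, while C8 holds N6, which bears one hydrogen. C7 and C9 are two methylene carbons joined to each other, and C9-C7 is that link. C9 and C2 are both bonded to the oxygen, so C9-C2 closes a three-membered ring. C2-C8 drops to a single bond, and the loss of C9-C7 opens the six-membered ring.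

The product's new ring holds C2, C9 and the oxygen. C2 now bears four non-hydrogen neighbours, namely the oxygen, C9, its methyl group and C8, and it is drawn as a stereocentre. Outside the ring, C8 has a double bond to N6. N6 carries a formal positive charge, and C7 is a methylene end with a formal negative charge.

In this class one molecule passes through the saddle point; level, geometries and harmonic frequencies: B3LYP-D3(BJ)/def2-SVP; an ideal gas, 298.15 K, 1 atm; barriers count from the minimum at the reactant end of the path. The Gibbs free energy of activation is the electronic barrier plus the changes in zero-point energy and thermal enthalpy, plus the entropy term, which is minus the temperature times the change in entropy. In electronic energy the barrier is 86.5 kcal/mol, in free energy 82.9 kcal/mol: this step's correction comes to -3.6 kcal/mol. A lone molecule gives up neither its translation nor much of its rotation on the way up, so the entropy term stays small: -0.4 kcal/mol. 36 steps of the class are counted: their median correction is -2.3 kcal/mol, and four of five run from -3.8 kcal/mol to -0.8 kcal/mol; this step's correction lies inside that range. On a further step of the class take 2.3 kcal/mol off the electronic barrier and keep a margin of 1.5 kcal/mol: that held in at least four of five counted steps. 86.5 kcal/mol less 2.3 kcal/mol leaves 84.2 kcal/mol; computed: 82.9 kcal/mol; the gap, 1.3 kcal/mol, lies inside the margin.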